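`[CH:1]#[N+:2][NH-:5].CC[C:4](C1CC1)=[O:7]`

An ethyl group and a cyclopropyl group sit on the carbonyl carbon C4 in the reaction `[CH:1]#[N+:2][NH-:5].CC[C:4](C1CC1)=[O:7]>>CC[C@:4]1(C2CC2)[NH:5][N:2]=[CH:1][O:7]1`, and one hydrogen sits on each end of the other partner, on C1 and on N5. The step drawn here, read from left to right, is a 1,3-dipolar cycloaddition of a nitrile imine to a carbonyl group. The left side holds two molecules. The nitrile imine `[CH:1]#[N+:2][NH-:5]` is a chain of three heavy atoms: C1 is triple-bonded to N2, which bears a formal positive charge, and N2 is singly bonded to N5, which bears a formal negative charge. The ketone `CC[C:4](=[O:7])C1CC1` has its oxygen O7 double-bonded to C4. The right side holds one molecule, `CC[C@:4]1(C2CC2)[NH:5][N:2]=[CH:1][O:7]1`, with no formal charge on any atom and a five-membered ring running through C4, N5, N2, C1 and O7. Two bonds form: C1-O7 closes at one end of the chain and N5-C4 closes at the other. O7-C4 drops to a single bond, and C1-N2, triple on the left, is a double bond on the right. In the product C1 carries O7, N2 and its hydrogen. C4 carries O7, N5, the ethyl group and the cyclopropyl group, and it is drawn as a stereocentre of one configuration. Reaction energies are differences between the separate, relaxed molecules of the two sides; the energies are electronic, in the gas phase; both levels are run on one set of geometries, from B3LYP-D3(BJ)/def2-SVP. For this step the calculation gives a reaction energy of -45.6 kcal/mol at B3LYP-D3(BJ)/def2-SVP and of -40.2 kcal/mol at B3LYP-D3(BJ)/def2-TZVP; the shift is +5.4 kcal/mol. Over 67 counted steps of this class, shifts run from +5.2 kcal/mol to +7.9 kcal/mol in eight cases of ten, with a median of +6.4 kcal/mol; among those counted, this step lies inside that span. With a further step of this class in hand, its reaction energy at B3LYP-D3(BJ)/def2-SVP plus 6.4 kcal/mol stands for the one at B3LYP-D3(BJ)/def2-TZVP, with a margin of 1.5 kcal/mol, that span's farthest reach from its median; it is the shift's spread that the margin measures: how near either level comes to the true value is another matter. For this step the rule yields -45.6 kcal/mol plus 6.4 kcal/mol, that is -39.2 kcal/mol, where B3LYP-D3(BJ)/def2-TZVP gives -40.2 kcal/mol, a gap of 1.0 kcal/mol, inside the margin. On the same geometries the more reliable ωB97M-V/def2-TZVP gives this step a reaction energy of -52.2 kcal/mol.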